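`N/[CH:4]=[C:3](/O)[N:2](N)[CH:9]=O`

Four atoms carry every change in this step: N2, C3, C4 and C9, which close to a ring of four reacting atoms at the saddle point. In the reactant `N/[CH:4]=[C:3](/O)[N:2](N)[CH:9]=O` the nitrogen N2 bears an amino group and the formyl carbon C9, and it is joined to C3. That carbon holds a hydroxyl group and is drawn with a double bond to C4, whose other substituent is an amino group. In the product `N[CH:4]([CH:9]=O)/[C:3](O)=[N:2]/N` the formyl group stands on C4. The formyl carbon therefore moves across the three-atom unit from one end to the other. C4-C9 forms, and C9-N2 breaks. C3-N2 rises to a double bond, while C4-C3 drops to a single bond. The atoms outside the ring keep the partners they have in the reactant: the aldehyde oxygen stays on C9, the hydroxyl group on C3, one amino group on N2 and one on C4.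

The saddle point and the minima on both sides of it were optimised at B3LYP-D3(BJ)/def2-SVP in the gas phase. Each of the other levels is a single point on those structures. Two questions are open. How high is the barrier for this formyl shift at each level? How large a spread do these levels leave in the energy balance between reactant and product?

For all that comes next, energies are given in electronic energy at B3LYP-D3(BJ)/def2-SVP in the gas phase, unless something else is named, and a barrier is counted from the minimum at the reactant end of the path. For the climb to the four-membered saddle point, with the saddle point and the minima on both sides kept as optimised at B3LYP-D3(BJ)/def2-SVP, the barrier in electronic energy above the minimum at the reactant end of the path in the gas phase comes to 43.3 kcal/mol at B3LYP-D3(BJ)/def2-SVP, 43.2 kcal/mol at B3LYP/def2-SVP, 44.8 kcal/mol at M06-2X/def2-TZVP and 42.9 kcal/mol at ωB97M-V/def2-TZVP.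

The balance between the two minima is taken in the same sequence of levels. The geometry's own level yields a reaction energy of 2.5 kcal/mol in electronic energy between the minima at the two ends of the path at B3LYP-D3(BJ)/def2-SVP in the gas phase. The same structures give a reaction energy of 2.2 kcal/mol in electronic energy between the minima at the two ends of the path at B3LYP/def2-SVP//B3LYP-D3(BJ)/def2-SVP in the gas phase. The third entry is a reaction energy of 1.3 kcal/mol in electronic energy between the minima at the two ends of the path at M06-2X/def2-TZVP//B3LYP-D3(BJ)/def2-SVP in the gas phase. The fourth is a reaction energy of -1.4 kcal/mol in electronic energy between the minima at the two ends of the path at ωB97M-V/def2-TZVP//B3LYP-D3(BJ)/def2-SVP in the gas phase.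

There remain the shifts of the barrier against the level of the optimisation. Going from B3LYP-D3(BJ)/def2-SVP to B3LYP/def2-SVP//B3LYP-D3(BJ)/def2-SVP, in electronic energy in the gas phase, moves the barrier, counted from the minimum at the reactant end of the path, by 0.1 kcal/mol, which counts as about the same. Going from B3LYP-D3(BJ)/def2-SVP to M06-2X/def2-TZVP//B3LYP-D3(BJ)/def2-SVP, in electronic energy in the gas phase, raises the barrier, counted from the minimum at the reactant end of the path, by 1.5 kcal/mol. Going from B3LYP-D3(BJ)/def2-SVP to ωB97M-V/def2-TZVP//B3LYP-D3(BJ)/def2-SVP, in electronic energy in the gas phase, moves the barrier, counted from the minimum at the reactant end of the path, by 0.4 kcal/mol, which counts as about the same.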